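`[CH2:2]=[N+:5]=[N-:6].C[C:7]([N+](=O)[O-])=[CH2:1]>>C[C@@:7]1([N+](=O)[O-])[N:6]=[N:5][CH2:2][CH2:1]1`

`[CH2:2]=[N+:5]=[N-:6].C[C:7](C1CC1)=[CH2:1]>>C[C@:7]1(C2CC2)[N:6]=[N:5][CH2:2][CH2:1]1`

Read from left to right, both reactions drawn here are of one class: each is a 1,3-dipolar cycloaddition of a diazo compound to an alkene.

The single change between the two structures lies on C7: the nitro member carries a nitro group there, bound through its nitrogen, and the cyclopropyl member a cyclopropyl ring, bound through one ring carbon. All else is shared. One molecule in both members is diazomethane, a chain of the carbon C2, the central nitrogen N5 and the terminal nitrogen N6. The other is an alkene with a double bond between the methylene carbon C1 and C7, and C7 also bears a methyl group. Two new bonds form in each member, C2-C1 and N6-C7, and no bond breaks outright. C2-N5 drops to a single bond, and so does C1-C7. The changed group sits directly on a reacting atom: C7 is the carbon that receives the new bond N6-C7. Each product is a ring of five atoms, C7, N6, N5, C2 and C1, with a double bond between N5 and N6.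

Both members' barriers are counted from the separated molecules; both kinds of energy are computed on one set of geometries, optimised at B3LYP-D3(BJ)/def2-SVP, with the harmonic frequencies from there; the barriers are given at B3LYP-D3(BJ)/def2-SVP, in the gas phase, all of them; gaps of 1.0 kcal/mol or less are left uncalled; for the free energies every molecule counts as an ideal gas at 1 atm and 298.15 K; from two separated molecules a barrier in free energy also counts the free motion that is lost when the two move as one at the saddle point, which the electronic energy leaves out.

In electronic energy, the nitro member has a barrier of 5.6 kcal/mol and the cyclopropyl member one of 13.6 kcal/mol; between the two lies a gap of 8.0 kcal/mol, the nitro member being the lower.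

In free energy the barrier is 19.3 kcal/mol for the nitro member and 26.8 kcal/mol for the cyclopropyl member, a gap of 7.5 kcal/mol with the nitro member as the lower.

The nitro member's barrier moves by +13.7 kcal/mol from electronic energy to free energy, the cyclopropyl member's by +13.2 kcal/mol: the gap (the cyclopropyl member's barrier less the nitro member's) goes from +8.0 kcal/mol to +7.5 kcal/mol and so moves by 0.5 kcal/mol.

Taking the counted pairs of the class together, 124 pairs of 143 reactions, a barrier's move has a median size of 13.7 kcal/mol, a gap's move one of 0.5 kcal/mol, and eight of ten gaps move by no more than 1.0 kcal/mol; among the 103 pairs with a called gap in electronic energy the order is the same in free energy for 100, the other way round for none and too close to call for 3; the count takes in this pair too.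

When a further pair of the class is taken up, the gap in free energy is estimated as the gap in electronic energy, plus or minus 1.0 kcal/mol in eight cases of ten; a single barrier is another matter: its median move, 13.7 kcal/mol, is at least twice the gap's, 0.5 kcal/mol; these numbers are on the change of the kind of energy alone, not on how true the harmonic treatment is.

Worked on this pair: a move of 0.5 kcal/mol, within the allowance of 1.0 kcal/mol; and the order stands: the lower barrier is the nitro member's in electronic energy and in free energy.

How often such an estimate holds was counted on some computed cases of the class; for further cases it may hold less often.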